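Stand with me at the reactant end of the path, where every bond is still as drawn. You have two partners. One is the acetate anion, `C[C:6](=O)[O-:3]`, with its negative charge drawn on O3, and O3 is attached to the carbonyl carbon C6. The other is `CO[CH2:2][Br:5]`, in which the methylene carbon C2 carries a methoxy oxygen on one side and Br5 on the other. The whole change is written `C[C:6](=O)[O-:3].CO[CH2:2][Br:5]>>CO[CH2:2][O:3][C:6](C)=O.[Br-:5]`.

What has to happen? Read it off the products. In `CO[CH2:2][O:3][C:6](C)=O` the oxygen O3 is attached to C2, so O3-C2 forms. Bromide leaves as `[Br-:5]`, so C2-Br5 breaks. One bond is made at C2, one bond is given up at C2, and the negative charge passes from oxygen to bromine.

That leaves you with questions the drawing cannot settle. Where on the way does the energy reach its top, and how high is that top? Do the two bonds at C2 change side by side, or one and then the other?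

To follow a bond you need a yardstick, and here the bond orders are of Wiberg's kind, in the IAO basis. To follow the energy you need a convention too: barriers are counted from the complex of the two partners; the geometries were optimised in that medium too; unless something else is named they are given in electronic energy, in a conductor-like polarizable continuum model of acetonitrile, at B3LYP-D3(BJ)/ma-def2-SVP (with p functions on hydrogen).

Now walk along. Stop at a point on the climb and look at C2, asking how closely the oxygen stands to it and what the bromine still holds. There, 26% into the stretch of the path in which the bonds change, the electronic energy at B3LYP-D3(BJ)/ma-def2-SVP (with p functions on hydrogen) in a conductor-like polarizable continuum model of acetonitrile stands at 4.1 kcal/mol above the complex of the two partners; O3-C2 is 2.64 Å long (bond order 0.06), C2-Br5 is 2.41 Å long (0.52).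

How high is the top itself? The calculation finds a barrier of 4.4 kcal/mol in electronic energy above the complex of the two partners at B3LYP-D3(BJ)/ma-def2-SVP (with p functions on hydrogen) in a conductor-like polarizable continuum model of acetonitrile. A second functional, applied to the same geometries, yields a barrier of 5.4 kcal/mol in electronic energy above the complex of the two partners at ωB97M-V/def2-TZVP//B3LYP-D3(BJ)/ma-def2-SVP (with p functions on hydrogen) in a conductor-like polarizable continuum model of acetonitrile. And where is that top? On this scale the transition state comes at 35% of the stretch of the path in which the bonds change.

Walk on past the top and keep your eyes on the same two distances. What is the state of the contact to bromine now, and what has the oxygen made of its contact to carbon? At the next stop, 74% into the stretch of the path in which the bonds change, the electronic energy at B3LYP-D3(BJ)/ma-def2-SVP (with p functions on hydrogen) in a conductor-like polarizable continuum model of acetonitrile stands at 2.4 kcal/mol below the complex of the two partners; O3-C2 is 1.94 Å long (bond order 0.47), C2-Br5 is 2.98 Å long (0.08).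

You have now seen both bonds at two places, and you can set the two stops side by side for yourself. One question is still open, the one about sequence. Which of the two changes at C2 takes the lead? For this the whole course of each bond order is used, and along the path O3-C2 lags behind C2-Br5.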